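Look at what sits on the reacting atoms, class. In `CC(C)/[CH:4]=[S+:1]/[O-:2]` an isopropyl group hangs on C4, C4 is double-bonded to S1, and S1 carries O2. In `c1coc([CH:6]=[CH2:7])c1` the alkene has a bare methylene end at C7 and a 2-furyl ring on C6. The second member, `Fc1cccc([CH:6]=[CH2:7])c1`, has a 3-fluorophenyl ring on C6, with its fluorine out on the ring. Here is the first reaction as drawn: `CC(C)/[CH:4]=[S+:1]/[O-:2].c1coc([CH:6]=[CH2:7])c1>>CC(C)[C@@H:4]1[S:1][O:2][C@H:6](c2ccco2)[CH2:7]1`.

Which bonds must change? C4-C7 and O2-C6 form, C4-S1 and C7-C6 each drop to a single bond, and the product `CC(C)[C@H:4]1[CH2:7][C@@H:6](c2ccco2)[O:2][S:1]1` is a five-membered ring. And what differs between the two members? One group, on C6, an atom that gets a new bond. Keep your eye on C6 from here on.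

From the structures, a 2-furyl ring would push up the highest occupied orbital of the alkene and would stabilise positive charge developing at C6. The forecaster reasoned that the fluorine of the other ring would lower the orbital energies of its alkene and offer no such help to C6. It argued that donation from the alkene into the sulfur partner should decide the barrier. The forecaster expected the 2-furyl member to have the lower barrier and guessed a size for the gap.

What follows is electronic energy at ωB97M-V/def2-TZVP on geometries from B3LYP-D3(BJ)/def2-SVP in the gas phase wherever nothing else is named, with each barrier counted from the separated molecules. On the ranking of the two barriers, the blind forecast that the 2-furyl member would have the lower barrier holds: the barrier in electronic energy above the separated molecules at ωB97M-V/def2-TZVP//B3LYP-D3(BJ)/def2-SVP in the gas phase for the 2-furyl member, 13.9 kcal/mol, is lower than that for the 3-fluorophenyl member, 15.7 kcal/mol. The blind forecast of 2.2 kcal/mol for the gap by which the 2-furyl member would lie below the other, both barriers taken in electronic energy above the separated molecules at ωB97M-V/def2-TZVP//B3LYP-D3(BJ)/def2-SVP in the gas phase, came out 0.4 kcal/mol too large, which counts as a hit. Stated from one member to the other, the barrier in electronic energy above the separated molecules at ωB97M-V/def2-TZVP//B3LYP-D3(BJ)/def2-SVP in the gas phase of the 3-fluorophenyl member lies 1.8 kcal/mol above that of the 2-furyl member.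

Now, what do the two transition states look like? By bond order is meant the Wiberg bond order in the IAO basis, at B3LYP-D3(BJ)/def2-SVP. The transition state is early in both members.

Ask next about the bond on the changed atom. That is O2-C6. O2-C6 at the transition state of the 3-fluorophenyl member, 2.46 Å, is shorter than that bond at the transition state of the 2-furyl member, 2.75 Å. And the other forming bond? C4-C7 ends on the methylene carbon C7. The two members are about the same in the C4-C7 distance and the mean share of their change in bond order that the two forming bonds have made, all at the transition state. Within each member, which forming bond has come along the path by this stage? C4-C7 is further along than O2-C6 at the transition state of the 2-furyl member, and at the transition state of the 3-fluorophenyl member, C4-C7 is further along than O2-C6. You can also put a number on how evenly the two bonds form. In the calculation, the synchronicity at the transition state of the 2-furyl member, 0.44, is smaller than that at the transition state of the 3-fluorophenyl member, 0.62.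

Where does each reaction end up? The reaction energy in electronic energy between the separate, relaxed molecules of the two sides at ωB97M-V/def2-TZVP//B3LYP-D3(BJ)/def2-SVP in the gas phase for the 3-fluorophenyl member, -36.0 kcal/mol, is lower than that for the 2-furyl member, -32.8 kcal/mol.

And the O2-C6 distance at the transition state, does it go with the barrier in this pair?

In this pair the lower barrier in electronic energy above the separated molecules at ωB97M-V/def2-TZVP//B3LYP-D3(BJ)/def2-SVP in the gas phase goes with the longer O2-C6 distance at the transition state.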